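How many ways can these two molecules add to each other, and how high is the barrier on each way?

Let us begin with what all the ways share. Each one starts from the same two molecules, `C=C/[CH:3]=[N+:1](/C)[O-:7]` and `C/[CH:2]=[N:9]/C`. On each, the reacting atoms form a ring of five atoms: C3, N1 and O7 on one side, C2 and N9 on the other. Two new bonds form on every path, and C3-N1 and C2-N9 each drop to a single bond. The vinyl group on C3 stands in every product as drawn.

The fork lies in which atoms join. One way round is `C=C/[CH:3]=[N+:1](/C)[O-:7].C/[CH:2]=[N:9]/C>>C=C[C@H:3]1[N:1](C)[O:7][N:9](C)[C@H:2]1C`, where C3-C2 forms and O7-N9 forms. This way round carries two paths, path 1 and path 2. For path 2 and for path 1 alike: this way round is one of two ways in which these two partners could add; calculation alone does not settle which way such partners take in an experiment. Path 1 is endo and path 2 is exo. On an endo path the methyl group on C2 points to the side of N1, and on an exo path it points away from N1. The other way round is `C=C/[CH:3]=[N+:1](/C)[O-:7].C/[CH:2]=[N:9]/C>>C=C[C@@H:3]1[N:1](C)[O:7][C@H:2](C)[N:9]1C`, where C3-N9 forms and O7-C2 forms. It also carries two paths, path 3, which is endo, and path 4, which is exo.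

That leaves two open questions. Where do the forming bonds stand at each transition state? And how high is each barrier?

Where I speak of how far a bond has come, by bond order is meant the Wiberg bond order in the IAO basis, at B3LYP-D3(BJ)/def2-SVP. As for the place on the path, the transition state is central in all four paths. Take path 2: C3-C2 has made 60% of its change in bond order at the transition state of path 2, and O7-N9 has made 42% of its change in bond order. Which of its two bonds has come further? C3-C2 is further along than O7-N9 at the transition state of path 2. On path 4 the other pair of bonds is forming: C3-N9 has made 47% of its change in bond order at the transition state of path 4, and O7-C2 has made 40% of its change in bond order. Path 1 brings back the pair of path 2, now endo: C3-C2 has made 61% of its change in bond order at the transition state of path 1, and O7-N9 has made 42% of its change in bond order. Here too, C3-C2 is further along than O7-N9 at the transition state of path 1. Path 3 is the endo partner of path 4: C3-N9 has made 38% of its change in bond order at the transition state of path 3, and O7-C2 has made 54% of its change in bond order. How evenly do the two bonds form on each path? In rising order of the synchronicity at the transition state: path 1, 0.82, and path 2, 0.82, and path 3, 0.83, about the same; path 4, 0.92.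

Now to the heights of the barriers, and first the convention: the level is ωB97M-V/def2-TZVP//B3LYP-D3(BJ)/def2-SVP in the gas phase and the energies are given in electronic energy, unless something else is named; a barrier is counted from the separated molecules. In rising order of the barrier in electronic energy above the separated molecules at ωB97M-V/def2-TZVP//B3LYP-D3(BJ)/def2-SVP in the gas phase: path 4, 15.6 kcal/mol; path 3, 20.8 kcal/mol; path 1, 29.2 kcal/mol; path 2, 33.5 kcal/mol. Paths 3 and 4 share their bonds and differ as endo and exo. Here path 4 is favoured over path 3, of the paths computed, and the barrier in electronic energy above the separated molecules at ωB97M-V/def2-TZVP//B3LYP-D3(BJ)/def2-SVP in the gas phase of path 4 lies 5.2 kcal/mol below that of path 3.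

Next, look at the two forming bonds as a pair on each path. For C3-C2 and O7-N9, the two forming bonds have made 51% of their change in bond order on average at the transition state of path 2, and the two forming bonds have made 52% of their change in bond order on average at the transition state of path 1. For C3-N9 and O7-C2, the two forming bonds have made 46% of their change in bond order on average at the transition state of path 3, and the two forming bonds have made 43% of their change in bond order on average at the transition state of path 4. Does this mean share go along with the barrier here?

Among the four paths, in every pair that differs in both, the lower barrier in electronic energy above the separated molecules at ωB97M-V/def2-TZVP//B3LYP-D3(BJ)/def2-SVP in the gas phase goes with the smaller mean share of their change in bond order that the two forming bonds have made at the transition state; in three further pairs the barrier differs though that share does not.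

Now the reaction energies. In rising order of the reaction energy in electronic energy between the separate, relaxed molecules of the two sides at ωB97M-V/def2-TZVP//B3LYP-D3(BJ)/def2-SVP in the gas phase: path 3, -20.9 kcal/mol, and path 4, -20.7 kcal/mol, about the same; path 1, 3.5 kcal/mol; path 2, 6.7 kcal/mol. Does the reaction energy go along with the barrier here?

Among the four paths, in every pair that differs in both, the lower barrier in electronic energy above the separated molecules at ωB97M-V/def2-TZVP//B3LYP-D3(BJ)/def2-SVP in the gas phase goes with the lower reaction energy between the separate, relaxed molecules of the two sides; in one further pair the barrier differs though the reaction energy does not.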